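`Br[c:1]1[cH:7][cH:3]o[cH:2]1.N#C/[CH:8]=[CH:4]/Cl`

I start with the bonds. C3-C8 forms. C2-C4 forms. These are the two new bonds, and they join the two molecules into one.

The partners are `Br[c:1]1[cH:7][cH:3]o[cH:2]1` and `N#C/[CH:8]=[CH:4]/Cl`. In the furan ring, C2 and C3 are the two carbons next to the oxygen. C1 carries the bromine and is bonded to C2. C7 is bonded to C3. In the alkene, C8 carries the cyano group and C4 carries the chlorine.

Now the rest of the bookkeeping. C3-C7 drops to a single bond. C1-C2 drops to a single bond. C7-C1 rises to a double bond. C8-C4 drops to a single bond. That leaves me with `N#C[C@H:8]1[C@H:3]2O[C@H:2]([C:1](Br)=[CH:7]2)[C@@H:4]1Cl`: the oxygen bridges C2 and C3, the bromine stays on the C7-C1 double bond, and chlorine and the cyano group sit on neighbouring saturated carbons.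

At the saddle point the reacting atoms C1, C2, C4, C8, C3 and C7 form a ring of six atoms. The approach is exo. I take that as given and move on.

The saddle point and the minima on both sides were optimised at B3LYP-D3(BJ)/def2-SVP in the gas phase. Every other level is a single point on those structures.

My questions are plain. How high is the barrier at the level of the geometries? What does each of the other levels give for it? By how much, and which way, does each differ from the starting level?

Before any energy I fix the convention: what follows is electronic energy at B3LYP-D3(BJ)/def2-SVP in the gas phase wherever nothing else is named, with each barrier counted from the separated molecules.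

The barriers come in one pass: with the saddle point and the minima on both sides kept as optimised at B3LYP-D3(BJ)/def2-SVP, the barrier in electronic energy above the separated molecules in the gas phase comes to 16.9 kcal/mol at B3LYP-D3(BJ)/def2-SVP, 25.8 kcal/mol at B3LYP/6-31G(d), 17.5 kcal/mol at M06-2X/6-31G(d), 13.4 kcal/mol at PBE0-D3(BJ)/def2-SVP, 20.7 kcal/mol at ωB97M-V/def2-TZVP and 19.8 kcal/mol at ωB97X-D/def2-SVP.

Now the reaction energies, in the same order of levels. I begin with the level of the geometries and find a reaction energy in electronic energy between the separate, relaxed molecules of the two sides at B3LYP-D3(BJ)/def2-SVP in the gas phase that comes to -10.6 kcal/mol. Next I note a reaction energy in electronic energy between the separate, relaxed molecules of the two sides at B3LYP/6-31G(d)//B3LYP-D3(BJ)/def2-SVP in the gas phase that comes to -3.7 kcal/mol. Then comes a reaction energy in electronic energy between the separate, relaxed molecules of the two sides at M06-2X/6-31G(d)//B3LYP-D3(BJ)/def2-SVP in the gas phase that comes to -16.6 kcal/mol. After that I have a reaction energy in electronic energy between the separate, relaxed molecules of the two sides at PBE0-D3(BJ)/def2-SVP//B3LYP-D3(BJ)/def2-SVP in the gas phase that comes to -19.2 kcal/mol. The next entry is a reaction energy in electronic energy between the separate, relaxed molecules of the two sides at ωB97M-V/def2-TZVP//B3LYP-D3(BJ)/def2-SVP in the gas phase that comes to -15.6 kcal/mol. The sixth is a reaction energy in electronic energy between the separate, relaxed molecules of the two sides at ωB97X-D/def2-SVP//B3LYP-D3(BJ)/def2-SVP in the gas phase that comes to -15.6 kcal/mol.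

Now the shifts of the barrier, one level at a time, same order. Set against B3LYP-D3(BJ)/def2-SVP, B3LYP/6-31G(d)//B3LYP-D3(BJ)/def2-SVP raises the barrier, counted from the separated molecules, by 8.9 kcal/mol, both in electronic energy in the gas phase. Set against B3LYP-D3(BJ)/def2-SVP, M06-2X/6-31G(d)//B3LYP-D3(BJ)/def2-SVP moves the barrier, counted from the separated molecules, by 0.6 kcal/mol, which counts as about the same, both in electronic energy in the gas phase. Set against B3LYP-D3(BJ)/def2-SVP, PBE0-D3(BJ)/def2-SVP//B3LYP-D3(BJ)/def2-SVP lowers the barrier, counted from the separated molecules, by 3.5 kcal/mol, both in electronic energy in the gas phase. Set against B3LYP-D3(BJ)/def2-SVP, ωB97M-V/def2-TZVP//B3LYP-D3(BJ)/def2-SVP raises the barrier, counted from the separated molecules, by 3.8 kcal/mol, both in electronic energy in the gas phase. Set against B3LYP-D3(BJ)/def2-SVP, ωB97X-D/def2-SVP//B3LYP-D3(BJ)/def2-SVP raises the barrier, counted from the separated molecules, by 2.9 kcal/mol, both in electronic energy in the gas phase.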